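`[C@@H]1(CSC[C:6](=[O:7])[N:3]2[CH2:2][CH2:5][CH2:1][C@H:4]([CH2:9]2)[CH3:8])[C@@H](c2ccc(cc2)Cl)CCN(C)C1`

An acyl group on N3 and a methyl group on C4 are the neighbours to look at first, in answer to your question of what it costs this ring to move. The whole molecule is `[C@@H]1(CSC[C:6](=[O:7])[N:3]2[CH2:2][CH2:5][CH2:1][C@H:4]([CH2:9]2)[CH3:8])[C@@H](c2ccc(cc2)Cl)CCN(C)C1`. The atoms that move are C4-C9-N3-C2-C5-C1, the ring that holds N3. The acyl carbon C6 bears O7 and leads through a thioether chain to another piperidine ring, which carries a methyl on its nitrogen and a chlorophenyl group. The motion is a piperidine ring moving out of its chair. The moving ring closes through C1-C4, and C8 hangs from C4 outside it. Both energies and geometries come from OrbMol v2, which is a neural network potential.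

Looking at the drawing alone, the forecaster saw that N3 carries the acyl carbon C6 and took the nitrogen to be nearly flat, its lone pair delocalised into the carbonyl, which removes a pyramidal centre from the ring and eases torsional strain around N3 in the eclipsed barrier region. That argued for a barrier slightly lower than in a plain saturated ring, though not dramatically. The amide plane was expected to stay intact, as twisting it costs far more than ring flexing, with the ring deforming around it and C9 and C2 staying near that plane. The methyl C8 was read as starting equatorial with no strain to release, so leaving the chair gained nothing and the full penalty had to be paid, plus a little from eclipsing along C4-C9 or C4-C1 and from a gauche contact in the twist form. The thioether chain beyond the carbonyl was taken for a spectator, good for small dispersion differences at most. From all this the forecaster settled on a barrier and a twist-boat end point a little under those of a simple carbocycle.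

Now turn to what the calculation found. In the chair, C8 on C4 is equatorial. From the chair the ring passes to a boat-like form. In the chair the total pucker of the ring is 0.56 Å, at the transition state 0.61 Å, in the boat-like form 0.74 Å. Next come the nitrogen and the acyl group. The total of the bond angles around N3 is about 355° in the chair, 360° at the saddle point and about 360° in the boat-like form. The twist about N3-C6 (zero when flat) measures about 10° at the saddle point. The potential was fitted to ωB97M-V with def2-TZVPD. Keep the acyl group and the methyl group in view as the energies arrive. Gas-phase electronic energy is meant, counted from the starting form, if nothing else is said. Crossing the saddle point takes a 6.3 kcal/mol barrier in electronic energy and a barrier of 6.7 kcal/mol in free energy at 298 K, low modes after Grimme. The path was traced from one initial conformer. Now set the forecaster's figure for that crossing beside the result. The guess for the barrier in electronic energy, 10.5 kcal/mol, came out 4.2 kcal/mol too high. Then follow the ring on to its end point. The end lies 3.7 kcal/mol above the start in electronic energy. In free energy at 298 K the end lies at 3.4 kcal/mol against the start. On the end minus the start in electronic energy the forecaster gave 4.6 kcal/mol, which is 0.9 kcal/mol too high. Once there, the ring faces a barrier of 2.6 kcal/mol in electronic energy for the way back. This is the first leg of a ring inversion; the way on to the other chair was not computed.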